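The step is drawn as `c1cc(-[c:6]2nc[cH:8][n:7][n:3]2)ccn1.c1coc([C:2]#[CH:5])n1>>c1cc(-[c:6]2nc[cH:8][cH:5][c:2]2-c2ncco2)ccn1.[N:7]#[N:3]`. One partner, `c1cc(-[c:6]2nc[cH:8][n:7][n:3]2)ccn1`, is a six-membered ring holding three nitrogen atoms. C6 bears the pyridine ring, attached through the carbon opposite that ring's nitrogen, and C6 stands between N3 and the unlabelled ring nitrogen. N3 is bonded to N7, and N7 to C8. C8 carries a hydrogen and is joined on its other side to the remaining ring carbon, which leads back to the unlabelled nitrogen. The other partner, `[CH:5]#[C:2]c1ncco1`, is a terminal alkyne: C5 carries the hydrogen, and C2 carries the oxazole ring, attached at the ring carbon between oxygen and nitrogen. Two bonds form, C6-C2 and C8-C5, so a new six-membered ring closes through C6, C2, C5, C8 and the two unlabelled ring atoms. Two bonds break, C6-N3 and N7-C8, and N3 and N7 leave as dinitrogen, `N#N`. The new ring in `[cH:8]1cn[c:6](-c2ccncc2)[c:2](-c2ncco2)[cH:5]1` is a pyridine, with the pyridine ring on C6 and the oxazole ring on C2. What the drawing leaves open is where the transition state lies and how these bonds are ordered along the path.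

As drawn, from left to right, this step is a Diels-Alder reaction of a triazine or pyridazine with an alkyne in which dinitrogen leaves in the same kinetic step. From the saddle point the path followed at this level leads down to the aromatic ring and dinitrogen and passes the bicyclic adduct's geometry without stopping at a minimum.

Here the level is B3LYP-D3(BJ)/def2-SVP in the gas phase, energies are told in electronic energy and a barrier is measured from the complex of the two partners, save where something else is named. Bond orders are Wiberg bond orders in the IAO basis. The pairs to look at are C8 with C5 and C6 with C2. At 2% of the stretch of the path in which the bonds change, the electronic energy at B3LYP-D3(BJ)/def2-SVP in the gas phase is 16.7 kcal/mol above the complex of the two partners, with C6-C2 at 2.76 Å (bond order 0.06), C8-C5 at 2.29 Å (0.14), C6-N3 at 1.35 Å (1.35), N7-C8 at 1.35 Å (1.39).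

Where does the transition state lie? The transition state is reached at 15% of the stretch of the path in which the bonds change. The calculation finds a barrier of 24.4 kcal/mol in electronic energy above the complex of the two partners at B3LYP-D3(BJ)/def2-SVP in the gas phase for this saddle point. Beside it stands a barrier of 29.9 kcal/mol in electronic energy above the complex of the two partners at ωB97M-V/def2-TZVP//B3LYP-D3(BJ)/def2-SVP in the gas phase. Which of the two new bonds has come further at the transition state? C8-C5 is further along than C6-C2 at the transition state. And how does C6-N3 stand beside C8-C5 there? At the transition state, C6-N3 is less advanced than C8-C5. How far along is the transition state as a whole? Judged by how far the bond changes have come at the transition state, 20% on average (under 40% early, over 60% late), the transition state is early; the per cent of the stretch says where it lies on the way, which is another measure.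

Do C8-C5 and C6-C2 change together, or one after the other? Along the path C8-C5 changes before C6-C2. In figures, C8-C5 has made half of its change by 22% of the stretch of the path in which the bonds change, and C6-C2 has made half of its change by 42% of that stretch. And the bonds that break, C6-N3 and N7-C8? Along the path N7-C8 and C6-N3 change together. The path runs in two stages through a single transition state, with no minimum between them.

Attention now goes to N3 and N7, and to their bonds C6-N3 and N7-C8. At 75% of the stretch of the path in which the bonds change, the electronic energy at B3LYP-D3(BJ)/def2-SVP in the gas phase is 18.6 kcal/mol below the complex of the two partners, with C6-C2 at 1.48 Å (bond order 1.07), C8-C5 at 1.46 Å (1.16), C6-N3 at 1.81 Å (0.52), N7-C8 at 1.83 Å (0.52). The point at 75% of that stretch is not the path's end: its energy stands 72.7 kcal/mol above the minimum at the product end of the path. The step as drawn has a -91.3 kcal/mol reaction energy in electronic energy between the minima at the two ends of the path at B3LYP-D3(BJ)/def2-SVP in the gas phase.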